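`C1CCC(/[CH:5]=[CH:9]\[CH2:7][O:1][C:3]#[N:8])C1>>C1CCC([C@@H:5]([N:8]=[C:3]=[O:1])[CH:9]=[CH2:7])C1`

`C[Si](C)(C)C/[CH:5]=[CH:9]\[CH2:7][O:1][C:3]#[N:8]>>C[Si](C)(C)C[C@H:5]([CH:9]=[CH2:7])[N:8]=[C:3]=[O:1]`

The two reactions drawn here belong to one class: read from left to right, each is a [3,3]-sigmatropic rearrangement of an allylic cyanate or thiocyanate to an isocyanate or isothiocyanate.

The single change between the two structures is the group on C5: a cyclopentyl group in the cyclopentyl member, a (trimethylsilyl)methyl group in the (trimethylsilyl)methyl member. The cyclopentyl group is a ring of five carbons joined to C5 through one ring carbon; in the (trimethylsilyl)methyl group, a methylene carbon joins C5 to a silicon atom carrying three methyl groups. Everything else is common to the two reactants. Each is an allylic cyanate with the chain C5, C9, C7, O1, C3, N8: C5 and C9 share a double bond, C7 is a methylene carbon, O1 links C7 to the cyano carbon C3, and C3 is triple-bonded to N8. In each reaction N8-C5 forms and O1-C7 breaks, and the reacting atoms form a ring of six atoms at the transition state. C9-C5 drops to a single bond, C7-C9 rises to a double bond, C3-O1 rises to a double bond, and N8-C3 drops to a double bond. The changed group stands directly on C5, an atom that gains the new bond to nitrogen. Each product is an isocyanate whose nitrogen N8 is bonded to C5, and C5 also bears the changed group, a hydrogen and a terminal vinyl group made of C9 and C7.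

Each structure is optimised at B3LYP-D3(BJ)/def2-SVP, and the harmonic frequencies are computed on it at the same level; at 1.0 kcal/mol or less a gap counts as too close to call; either member's barrier starts from the reactant at its lowest located minimum; the level and the medium stay the same throughout: B3LYP-D3(BJ)/def2-SVP, in the gas phase; a free energy here means 298.15 K and an ideal gas at 1 atm for every molecule.

In electronic energy the barrier is 15.0 kcal/mol for the cyclopentyl member and 14.4 kcal/mol for the (trimethylsilyl)methyl member: 0.6 kcal/mol apart, and so too close to call.

For the cyclopentyl member the barrier in free energy is 15.3 kcal/mol, for the (trimethylsilyl)methyl member it is 13.0 kcal/mol; the gap is 2.3 kcal/mol, and the lower barrier is the (trimethylsilyl)methyl member's.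

The change from electronic energy to free energy moves the cyclopentyl member's barrier by +0.3 kcal/mol and the (trimethylsilyl)methyl member's by -1.4 kcal/mol; the gap between the two, counted as the (trimethylsilyl)methyl member's barrier less the cyclopentyl member's, changes from -0.6 kcal/mol to -2.3 kcal/mol, by 1.7 kcal/mol.

With 206 pairs of 148 reactions of this class counted, 0.6 kcal/mol is the median size of a barrier's move and 0.4 kcal/mol that of a gap's; eight of ten gaps move by 1.1 kcal/mol or less; where the gap is called in electronic energy, in 141 pairs, the order holds in free energy in 125, turns in none and is too close to call in 16; this pair is one of those counted.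

With a further pair of the class in view, what the gap is in electronic energy serves as the estimate in free energy, and 1.1 kcal/mol is what eight of ten keep within; a barrier by itself moves by 0.6 kcal/mol in the median, more than a gap (0.4 kcal/mol) but less than twice as far; what is counted is how the change of the kind of energy carries through a pair, not the error of the harmonic treatment.

Worked on this pair: a move of 1.7 kcal/mol, beyond the 1.1 kcal/mol that eight of ten keep; the order of the two is too close to call in electronic energy and called in free energy, with the (trimethylsilyl)methyl member the lower.

How often such an estimate holds was counted on some computed cases of the class; for further cases it may hold less often.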